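`Clc1ccccc1-[c:2]1[n:3][n:5][cH:1][n:9][n:6]1.C[C:4]#[CH:11]>>C[C:4]1=[CH:11][C@@H:1]2[N:5]=[N:3][C@@:2]1(c1ccccc1Cl)[N:6]=[N:9]2`

`Br[c:2]1[n:3][n:5][cH:1][n:9][n:6]1.C[C:4]#[CH:11]>>C[C:4]1=[CH:11][C@H:1]2[N:5]=[N:3][C@:2]1(Br)[N:6]=[N:9]2`

Read from left to right, both reactions drawn here are of one class: each is a Diels-Alder reaction of an azine with an alkyne.

The single change between the two structures is the group on C2: a 2-chlorophenyl ring in the 2-chlorophenyl member, a bromine atom in the bromo member. Note for later: this group sits directly on a reacting atom, and C2 takes a new bond in both reactions. In the 2-chlorophenyl member, one carbon of the benzene ring is joined to C2, and the chlorine stands on the ring carbon next to that one.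

The rest is common to both. The azine is a six-membered ring of four nitrogens and two carbons. Going round it: C2, N3, N5, C1, N9, N6. C1 sits opposite C2 and carries a hydrogen. The partner is propyne, with the methyl group on C4 and a hydrogen on C11.

Two bonds form in each reaction: C2-C4 and C1-C11. No bond breaks as drawn. C2-N3, C2-N6, N5-C1 and N9-C1 drop to single bonds, N3-N5 and N6-N9 rise to double bonds, and C4-C11 drops to a double bond.

Each product is bicyclic: C1 and C2 are the bridgeheads, joined by three two-atom bridges, N3-N5, N6-N9 and C4-C11. C2 ends up bonded to C4, N3, N6 and the changed group.

No lower barrier is named where the two lie within 1.0 kcal/mol; the kind of energy and the level stay the same throughout: electronic energy, at B3LYP-D3(BJ)/def2-SVP; each structure is the one optimised in the gas phase, with the solvent model added by a single-point calculation; a barrier means, for both members, the height above the separated molecules.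

The 2-chlorophenyl member's barrier stands at 10.6 kcal/mol and the bromo member's at 13.3 kcal/mol in the gas phase; the gap is 2.7 kcal/mol, and the lower barrier is the 2-chlorophenyl member's.

In a conductor-like polarizable continuum model of toluene the calculation gives 11.0 kcal/mol for the 2-chlorophenyl member and 13.4 kcal/mol for the bromo member, a gap of 2.4 kcal/mol with the 2-chlorophenyl member as the lower.

The change from the gas phase to the conductor-like model of toluene moves the 2-chlorophenyl member's barrier by +0.4 kcal/mol and the bromo member's by +0.1 kcal/mol; with its sign, as the bromo member's barrier less the 2-chlorophenyl member's, the gap reads +2.7 kcal/mol and then +2.4 kcal/mol: a move of 0.3 kcal/mol.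

Over 150 counted pairs, made of 119 reactions of this class, the sizes of the moves have these medians: 0.2 kcal/mol for a barrier, 0.2 kcal/mol for a gap; for eight of ten gaps the move is 0.5 kcal/mol or less; 74 of the pairs have a gap that is called in the gas phase: in the conductor-like model of toluene the order is kept in 60 of these, turned round in none and too close to call in 14; this pair is one of those counted.

Turning to a further pair of the class, take the gap in the gas phase as the estimate of the gap in the conductor-like model of toluene, usually to within 0.5 kcal/mol; a single barrier moves no further here than a gap: 0.2 kcal/mol in the median against 0.2 kcal/mol; these numbers are on the change of medium alone, not on how true the continuum model is.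

Here the gap moves by 0.3 kcal/mol, which is within the allowance of 0.5 kcal/mol; and the order stands: the lower barrier is the 2-chlorophenyl member's in the gas phase and in the conductor-like model of toluene.

How often such an estimate holds was counted on some computed cases of the class; for further cases it may hold less often.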